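Good morning, everyone. Let us begin with what the two paths share: one ring, one set of atoms, one breaking bond.

Here is the ring as it stands on the E-alkene path: `C[C@:1]1(C(F)(F)F)[CH:3]=[CH:8][C:9]1=O`. Count the ring atoms and you reach four: C1, C3, C8 and C9. C1 carries a methyl group and a trifluoromethyl group. C9 carries the carbonyl oxygen. C3 and C8 share the ring's double bond, and each of them holds one hydrogen.

What has to happen to this ring? One bond breaks, C9-C1, and the ring is open. Now redraw the structure around the gap. C3-C1 rises to a double bond. C8-C3 drops to a single bond. C9-C8 rises to a double bond, and C9 becomes the middle carbon of a ketene, with double bonds to C8 and to its oxygen. No new bond forms between atoms that were apart. You can see all of this in one line: `C[C@:1]1(C(F)(F)F)[CH:3]=[CH:8][C:9]1=O>>C/[C:1](C(F)(F)F)=[CH:3]\[CH:8]=[C:9]=O`.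

Now the rival. Its reactant is `C[C@@]1(C(F)(F)F)C=CC1=O`, and its step is `C[C@@:1]1(C(F)(F)F)[CH:3]=[CH:8][C:9]1=O>>C/[C:1](C(F)(F)F)=[CH:3]/[CH:8]=[C:9]=O`. Lay the two lines side by side. The atoms are the same, the connections are the same, and the same bond breaks. What differs? The two products, `C/[C:1](=[CH:3]\[CH:8]=[C:9]=O)C(F)(F)F` and `C/[C:1](=[CH:3]/[CH:8]=[C:9]=O)C(F)(F)F`, differ in the arrangement about the C3-C1 double bond. The two reactants are written as mirror images, but the handedness at C1 is arbitrary: either enantiomer can take either path. The bonds give you no fork here; the names do. One is the E-alkene path, the other the Z-alkene path.

Write down what is open. Where does the transition state stand on each path? How high is each barrier? Do the two saddle points differ at the breaking bond and its two carbons? And where does each product end up?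

Take the saddle points. You need one convention for this: the bond orders are of Wiberg's kind, in the IAO basis and the charges are IAO charges, at B3LYP-D3(BJ)/def2-SVP. With that in hand, where does each transition state stand between ring and open chain? The transition state is late in both paths.

Now the heights, and these need their ground rules too: the level is ωB97M-V/def2-TZVP//B3LYP-D3(BJ)/def2-SVP in the gas phase, the energies are given in electronic energy and a barrier is counted from the reactant at its lowest located minimum, unless something else is named. How high does the ring opening go on each path? In the calculation, going from the Z-alkene path to the E-alkene path raises the barrier in electronic energy above the reactant at its lowest located minimum at ωB97M-V/def2-TZVP//B3LYP-D3(BJ)/def2-SVP in the gas phase by 1.1 kcal/mol, from 29.0 kcal/mol to 30.1 kcal/mol. Put as a verdict, the Z-alkene path is favoured over the E-alkene path, of the paths computed.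

What sets the two transition states apart? Start with the breaking bond and the two carbons at its ends. Here the two paths are about the same in the share of its change in bond order that C9-C1 has made, the charge on C9 and the charge on C1, all at the transition state.

Now look past the saddle points to where each path ends. You have two open chains with identical bonds, each measured against its ring. The reaction energy in electronic energy between the reactant and the product, each at its lowest located minimum at ωB97M-V/def2-TZVP//B3LYP-D3(BJ)/def2-SVP in the gas phase on the Z-alkene path, -2.7 kcal/mol, is higher than that on the E-alkene path, -4.8 kcal/mol.

One comparison remains, and you can set it beside the gap. The barrier in electronic energy above the reactant at its lowest located minimum at B3LYP-D3(BJ)/def2-SVP in the gas phase on the E-alkene path, 26.9 kcal/mol, is higher than that on the Z-alkene path, 25.6 kcal/mol.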